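Start with the reactant as it stands at its own end of the path, every bond still as drawn: `CC(C)(C)/[CH:3]=[CH:1]\[O:9][CH2:8]/[CH:7]=[CH:5]/C`. It is an allyl vinyl ether. On one side of O9 there is a vinyl unit, C1 double-bonded to C3, and C3 carries the tert-butyl group. On the other side there is a crotyl unit: the methylene C8 is attached to O9, then comes the double bond between C7 and C5, and C5 carries a methyl group. The product is the aldehyde `CC(C)(C)[C@@H:3]([C@@H:5](C)[CH:7]=[CH2:8])[CH:1]=[O:9]`.

Reading one drawing against the other gives the whole list of changes. C3-C5 forms as a new carbon-carbon bond. O9-C8 breaks. C1-O9 rises to a double bond and becomes the aldehyde carbonyl, while C8-C7 rises to a double bond and becomes the terminal vinyl group. C3-C1 drops to a single bond, and C7-C5 drops to a single bond. Six atoms take part, C3, C1, O9, C8, C7 and C5, and at the transition state they form a ring of six atoms in a chair shape. C3 and C5 both end up as stereocentres, next to each other in the product.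

That leaves the things a drawing cannot tell me. How high is the climb? Where on the way does the top lie? And does the carbon-oxygen bond let go while the carbon-carbon bond closes, or does one of them move ahead of the other?

Two conventions are needed to read what comes next. For the energies, barriers are counted from the minimum at the reactant end of the path; unless something else is named they are given in electronic energy, in the gas phase, at B3LYP-D3(BJ)/def2-SVP. For the bonds, bond orders are Wiberg bond orders in the IAO basis.

The place to look at the start of the stretch is the gap between C3 and C5 and the length of the ether bond at C8: at 2% of the stretch of the path in which the bonds change the electronic energy at B3LYP-D3(BJ)/def2-SVP in the gas phase is 15.1 kcal/mol above the minimum at the reactant end of the path, with C3-C5 at 2.81 Å (bond order 0.04), O9-C8 at 1.51 Å (0.86).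

Next comes the top of the path and its position. In the calculation, the transition state lies at 39% of the stretch of the path in which the bonds change. The height there comes out as a barrier of 30.0 kcal/mol in electronic energy above the minimum at the reactant end of the path at B3LYP-D3(BJ)/def2-SVP in the gas phase. A single-point energy on the same geometries gives a barrier of 36.7 kcal/mol in electronic energy above the minimum at the reactant end of the path at ωB97M-V/def2-TZVP//B3LYP-D3(BJ)/def2-SVP in the gas phase.

Now to the question of sequence for the two bonds that are made and lost. Computed bond orders settle it: along the path O9-C8 changes before C3-C5.

What remains is the product end, where the thing to check is how close C3 and C5 have come and what is left between O9 and C8. Here the computed path shows that at 97% of the stretch of the path in which the bonds change the electronic energy at B3LYP-D3(BJ)/def2-SVP in the gas phase is 4.4 kcal/mol above the minimum at the reactant end of the path, with C3-C5 at 1.75 Å (bond order 0.86), O9-C8 at 2.59 Å (0.02).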